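`[F:5][C:9][F:7].CC(C)(c1c(F)c(F)c(F)c(F)c1F)[C:2]#[CH:8]`

Let us begin with what sits on the reacting atoms. C9 carries the two fluorines, F5 and F7, and no other group. C8 carries one hydrogen at the end of the triple bond. C2 carries a quaternary carbon, and that carbon bears two methyl groups and a pentafluorophenyl ring. We write the whole step on the board: `[F:5][C:9][F:7].CC(C)(c1c(F)c(F)c(F)c(F)c1F)[C:2]#[CH:8]>>CC(C)(c1c(F)c(F)c(F)c(F)c1F)[C:2]1=[CH:8][C@:9]1([F:5])[F:7]`. As drawn, from left to right, this step is an addition of a singlet carbene to an alkyne (a cyclopropene forms). Two bonds form, C9-C8 and C9-C2. The triple bond between C2 and C8 is drawn as a double bond on the right. The product as drawn carries a three-membered ring.

Before any number, what should we expect from these structures? The forecaster reasoned that the fluorine lone pairs would donate into the empty orbital of C9 and leave a sluggish electrophile. It argued that an alkyne should be a poorer partner than an alkene, with its pi bond held tighter. The group on C2 was thought to pull electron density from the pi system and to hinder approach at that end. The forecaster concluded that these features would all push the barrier up. The forecaster expected C9 to bond to the more accessible C8 before C2, with C9-C2 lagging. The forecaster judged that the transition state should be central, with the new bonds long and unequal and the triple bond partly lengthened. It thought the asymmetry would be too slight to create a second phase, so the path should run in one continuous stage.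

We need two conventions to follow the path. Barriers are counted from the complex of the two partners; unless something else is named they are given in electronic energy, in the gas phase, at B3LYP-D3(BJ)/def2-SVP. The bond orders are of Wiberg's kind, in the IAO basis and the charges are IAO charges.

Where does the transition state lie? The transition state comes at 39% of the stretch of the path in which the bonds change. For C9-C8 and C9-C2, at 39% of the stretch of the path in which the bonds change the electronic energy at B3LYP-D3(BJ)/def2-SVP in the gas phase is 8.6 kcal/mol above the complex of the two partners, with C9-C8 at 2.53 Å (bond order 0.35), C9-C2 at 1.95 Å (0.41). The blind forecast that the transition state would be central does not hold: judged by how far the bond changes have come at the transition state, 36% on average (under 40% early, over 60% late), the transition state is early; the per cent of the stretch says where it lies on the way, which is another measure.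

How high does that saddle point stand? The calculation finds a barrier in electronic energy above the complex of the two partners at ωB97M-V/def2-TZVP//B3LYP-D3(BJ)/def2-SVP in the gas phase that comes to 14.3 kcal/mol. Beside it we write the computed value for the path itself, a barrier in electronic energy above the complex of the two partners at B3LYP-D3(BJ)/def2-SVP in the gas phase that comes to 8.6 kcal/mol. The blind forecast of 13.0 kcal/mol for the barrier in electronic energy above the complex of the two partners at B3LYP-D3(BJ)/def2-SVP in the gas phase lies 4.4 kcal/mol over the calculated value.

Do C9-C8 and C9-C2 change together or one after the other? The blind forecast that C9-C8 would change before C9-C2 along the path has the numbers leaning against it: they put C9-C2 ahead, though not by enough on every measure for a firm call. Turning to the shape of the whole profile, the forecast that the path would run in one stage holds: the path has a single stage.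

Back to C9-C8 and C9-C2: at 98% of the stretch of the path in which the bonds change the electronic energy at B3LYP-D3(BJ)/def2-SVP in the gas phase is 25.3 kcal/mol below the complex of the two partners, with C9-C8 at 1.73 Å (bond order 0.86), C9-C2 at 1.41 Å (1.05). The point at 98% of that stretch is not the path's end: its energy stands 27.8 kcal/mol above the minimum at the product end of the path. The calculation gives a reaction energy in electronic energy between the minima at the two ends of the path at B3LYP-D3(BJ)/def2-SVP in the gas phase that comes to -53.1 kcal/mol.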